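`[N-:3]=[N+:9]=[O:4].Clc1cccc(C[C:6]#[CH:2])c1`

We start with the ring of five atoms in which the bonds change: N3, N9 and O4 come from one molecule, C6 and C2 from the other. Let us put the whole step on the board: `[N-:3]=[N+:9]=[O:4].Clc1cccc(C[C:6]#[CH:2])c1>>Clc1cccc(C[c:6]2[o:4][n:9][n:3][cH:2]2)c1`. As drawn, from left to right, this step is a 1,3-dipolar cycloaddition of nitrous oxide to an alkyne.

On the left we have `[N-:3]=[N+:9]=[O:4]`, a chain of three atoms with N9 in the middle. N9 carries the formal positive charge, N3 carries the formal negative charge, and O4 stands at the other end of the chain. As drawn, N9 is joined to each neighbour by a double bond.

Its partner is `[CH:2]#[C:6]Cc1cccc(Cl)c1`. Here C6 and C2 share a triple bond as drawn. C2 is the terminal carbon and carries a hydrogen, while a methylene group links C6 to a benzene ring with a chlorine in the meta position.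

Two bonds form, and each end of the chain meets one carbon of the triple bond: O4-C6 forms on the side of the methylene group, and N3-C2 forms on the side of the hydrogen. On the right stands `Clc1cccc(C[c:6]2[cH:2][n:3][n:9][o:4]2)c1`, with a five-membered ring. In that ring O4 sits between C6 and N9, and N3 sits between N9 and C2. The formal charges are gone from the drawing, C2 keeps its hydrogen and C6 keeps the methylene group.

Now we can walk the path from the left of the board to the right, and two conventions come in here. The level is B3LYP-D3(BJ)/def2-SVP in the gas phase, the energies are given in electronic energy and a barrier is counted from the complex of the two partners, unless something else is named. Bond orders are Wiberg bond orders in the IAO basis.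

Let us look at O4 and C6, and at N3 and C2, on the climb: how far apart do these atoms stand, and what is the energy there? The point at 25% of the stretch of the path in which the bonds change has an electronic energy at B3LYP-D3(BJ)/def2-SVP in the gas phase of 27.1 kcal/mol above the complex of the two partners, with 2.23 Å for O4-C6 (bond order 0.20), 2.10 Å for N3-C2 (0.29).

Where does the transition state lie? The transition state comes at 32% of the stretch of the path in which the bonds change.

How far have the bond changes come at that saddle point? Judged by how far the bond changes have come at the transition state, 26% on average (under 40% early, over 60% late), the transition state is early; the per cent of the stretch says where it lies on the way, which is another measure.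

How high does it stand? The calculation gives a barrier that comes to 27.7 kcal/mol in electronic energy above the complex of the two partners at B3LYP-D3(BJ)/def2-SVP in the gas phase, beside a barrier that comes to 32.0 kcal/mol in electronic energy above the complex of the two partners at ωB97M-V/def2-TZVP//B3LYP-D3(BJ)/def2-SVP in the gas phase.

The path runs in one stage.

What lengths and bond orders do O4-C6 and N3-C2 have toward the close of the stretch? The point at 98% of the stretch of the path in which the bonds change has an electronic energy at B3LYP-D3(BJ)/def2-SVP in the gas phase of 31.9 kcal/mol below the complex of the two partners, with 1.44 Å for O4-C6 (bond order 1.07), 1.41 Å for N3-C2 (1.21). The path goes on beyond the point at 98% of that stretch: the energy there is still 9.5 kcal/mol above the minimum at the product end of the path. The step has a reaction energy of -41.4 kcal/mol in electronic energy between the minima at the two ends of the path at B3LYP-D3(BJ)/def2-SVP in the gas phase.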